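`C[N+:9](C)(C)[N-:1][C:5](=[O:2])[C:8]1(C(=O)C(F)(F)F)CC1`

Study notes, aminimide step, written so I can rebuild it later from the drawing alone. Start at N1. It carries the formal negative charge and has two neighbours: N9, which carries the formal positive charge and three methyl groups, and the acyl carbon C5. C5 holds a double bond to O2 and a single bond to C8. C8 has no hydrogen on it: besides C5 it bears a ketone carbonyl whose other side is a trifluoromethyl group, and its two remaining bonds go to methylene carbons of a ring. The ring in this molecule has three carbons.

The reaction as drawn: `C[N+:9](C)(C)[N-:1][C:5](=[O:2])[C:8]1(C(=O)C(F)(F)F)CC1>>C[N:9](C)C.O=C(C(F)(F)F)[C:8]1([N:1]=[C:5]=[O:2])CC1`. The step drawn here, read from left to right, is a Curtius-type rearrangement of an N-acyl aminimide, the carbon group passing from the acyl carbon to nitrogen as the tertiary amine leaves.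

Now compare the two sides atom by atom. On the right, N9 stands with its methyl groups in the tertiary amine `C[N:9](C)C`. The other product, `[O:2]=[C:5]=[N:1][C:8]1(C(=O)C(F)(F)F)CC1`, has N1 on C8, and C5 sits between N1 and O2 with two double bonds. C8 keeps its ring and its ketone carbonyl on both sides. The bonds that must change: C8-N1 forms, C8-C5 breaks, N1-N9 breaks. C5-N1 rises to a double bond. C5-O2 is drawn double on both sides.

The path between the two sides is the open matter, and for that I go to the calculation. The level is B3LYP-D3(BJ)/def2-SVP in the gas phase, the energies are given in electronic energy and a barrier is counted from the minimum at the reactant end of the path, unless something else is named. Also, the bond orders are of Wiberg's kind, in the IAO basis.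

C8-N1, C8-C5 and N1-N9 are the bonds to watch: once 4% of the stretch of the path in which the bonds change lies behind, the electronic energy at B3LYP-D3(BJ)/def2-SVP in the gas phase has come to 16.3 kcal/mol above the minimum at the reactant end of the path; C8-N1 measures 2.30 Å (bond order 0.03), C8-C5 measures 1.57 Å (0.88), N1-N9 measures 1.65 Å (0.83).

Where does the transition state lie? The transition state is reached at 46% of the stretch of the path in which the bonds change.

How high is that point? The calculation gives a 39.3 kcal/mol barrier at B3LYP-D3(BJ)/def2-SVP in the gas phase, in electronic energy, above the minimum at the reactant end of the path. Beside it stands a 43.2 kcal/mol barrier at ωB97M-V/def2-TZVP//B3LYP-D3(BJ)/def2-SVP in the gas phase, in electronic energy, above the minimum at the reactant end of the path.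

How far have the bonds come at the transition state, counted in bond order? At the transition state the three forming and breaking bonds stand, on average, at 51% of their change in bond order; under 40% counts as early and over 60% as late, so it is central; the per cent of the stretch measures something else, the place on the way.

Do the bonds change together or one after the other? Along the path C8-N1 lags behind N1-N9, and along the path C8-C5 lags behind N1-N9.

At which point of the path does each of the three bonds reach the midpoint of its change? N1-N9 reaches half of its change at 33% of the stretch of the path in which the bonds change; C8-C5 reaches half of its change at 49% of that stretch; C8-N1 reaches half of its change at 55% of that stretch. Along the path the bonds change in one stage.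

Now C8-N1, C8-C5 and N1-N9 once again: once 99% of the stretch of the path in which the bonds change lies behind, the electronic energy at B3LYP-D3(BJ)/def2-SVP in the gas phase has come to 1.5 kcal/mol above the minimum at the reactant end of the path; C8-N1 measures 1.46 Å (bond order 0.91), C8-C5 measures 2.10 Å (0.06), N1-N9 measures 2.68 Å (0.01).

At 99% of that stretch the path is not yet at its end: the energy there lies 18.3 kcal/mol above the minimum at the product end of the path. The step as drawn carries a reaction energy of -16.8 kcal/mol at B3LYP-D3(BJ)/def2-SVP in the gas phase, in electronic energy, between the minima at the two ends of the path.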